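`COC(OC)[C@@H:9]1[CH:2]=[C:6](OC)[C:5]1=O`

Four carbon-carbon bonds have to change, C5-C9, C5-C6, C2-C9 and C6-C2, and the reaction that holds them is `COC(OC)[C@@H:9]1[CH:2]=[C:6](OC)[C:5]1=O>>COC(OC)/[CH:9]=[CH:2]\[C:6](OC)=[C:5]=O`. The step drawn here, read from left to right, is an electrocyclic ring opening of a cyclobutenone to a vinylketene.

The reactant is a ring of four carbons, C9, C2, C6 and C5, and C5-C9 is one of its ring bonds. C5 is the carbonyl carbon of the ring and carries its oxygen by a double bond; it is joined to C6 on one side and to C9 on the other. C2 and C6 carry the ring's carbon-carbon double bond. C2 bears one hydrogen. C6 bears a methoxy group, which places that group on an alkene carbon directly next to the carbonyl carbon. C9 is the one saturated ring carbon and a stereocentre as drawn; it bears one hydrogen and a dimethoxymethyl group, whose own carbon holds two methoxy groups.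

Reading across the arrow, C5-C9 breaks, and it is the one bond that breaks. No bond forms between atoms that stand apart in the reactant: every other change lies in the order of a bond already there. C5-C6 rises to a double bond, and C5, which keeps its oxygen, becomes the central carbon of the ketene unit, with a double bond on each side. C2-C9 rises to a double bond. C6-C2 drops to a single bond. The ring is gone and the product is an open chain: the dimethoxymethyl group on C9, then the alkene carbons C9 and C2, each with one hydrogen, then C6 with its methoxy group, then C5 and its oxygen. C9 is no longer a stereocentre; in its place, the double bond between C2 and C9 is drawn with the dimethoxymethyl group and C6 on the same side. The methoxy group now stands on the ketene carbon C6, and the dimethoxymethyl group stands at the end of the chain opposite the ketene unit.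

A bond's progress is the share made of its change in Wiberg bond order from end to end of the path; the energies, electronic, in the gas phase, at B3LYP-D3(BJ)/def2-SVP, count from the minimum at the reactant end of the path. The barrier comes to 32.4 kcal/mol, the reaction energy to +7.5 kcal/mol. At the saddle point C5-C9 measures 2.27 Å (bond order 0.32). There the breaking bond has come 70% of its way; in its class, 632 steps computed alike, the median is 59% and eight of ten lie between 56% and 63%: this step lies over the upper end of that span. These steps split at their median reaction energy, -1.5 kcal/mol: the half with the lower reaction energies has its saddle points at a median of 58%, the other half at 60%: in this class the bonds have come less far at the saddle points of the steps with the lower reaction energies; this step is of the half with the higher reaction energies. The 87 classes computed alike, cut in three by their median reaction energies: in the most downhill third (-107.9 kcal/mol to -31.5 kcal/mol) the classes' saddle points lie at a median of 27%, in the middle third at 39%, in the third at the uphill end (-9.5 kcal/mol to +39.7 kcal/mol) at 51%; this step's class, at -1.5 kcal/mol, is of the last third; for related steps textbooks know this direction, the more downhill the earlier the saddle point, as the Hammond postulate. A next step of this step's class has 4 points to allow for around the class's median: eight of ten or more of its steps keep within that; less far the lower that next step's reaction energy.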